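`COC(=O)[C:6](C)=[N+:4]=[N-:3].CCS(=O)(=O)[C:5]#[N:2]`

Start with the ring in which the bonds change, class: C6, N4, N3, N2 and C5, five atoms that end up closed into one loop. Here is the reaction as drawn, so that you can trace them: `COC(=O)[C:6](C)=[N+:4]=[N-:3].CCS(=O)(=O)[C:5]#[N:2]>>CCS(=O)(=O)[C:5]1=[N:2][N:3]=[N:4][C@:6]1(C)C(=O)OC`. As drawn, from left to right, this step is a 1,3-dipolar cycloaddition of a diazo compound to a cyano group. Partner A is `COC(=O)[C:6](C)=[N+:4]=[N-:3]`, which bears N3, N4 and C6, and partner B is `CCS(=O)(=O)[C:5]#[N:2]`, which bears N2 and C5.

Now compare the two sides, atom by atom. What is new in the product? C6-C5 is a new bond and N3-N2 is a new bond, so two bonds form and the ring closes. What else has to give way? C6-N4 drops to a single bond, and the triple bond between C5 and N2 appears as a double bond in the product. Which groups stand at the reacting atoms? On C6 you find a methyl group and the ester group; on C5 you find the sulfonyl group with its ethyl chain. In partner A, N4 carries a formal positive charge and N3 a formal negative charge.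

That leaves you with open questions. Do the two new bonds grow in step, or does one run ahead? Which partner gives electrons to the other? What does it cost to bend each partner into shape?

Go to the transition state and measure. The optimised structure has lengths of 1.98 Å for C6-C5 and 2.38 Å for N3-N2 at the transition state. At the product end you have a C6-C5 distance of 1.50 Å at the product end of the path and an N3-N2 distance of 1.48 Å.

How far has each bond come? By bond order is meant the Wiberg bond order in the IAO basis, by charge the IAO charge, at B3LYP-D3(BJ)/def2-SVP. The two forming bonds stand at a C6-C5 bond order of 0.44 at the transition state and an N3-N2 bond order of 0.23. C6-C5 has covered 45% of the way to its product bond order, and N3-N2 has covered 22% of the way to its product bond order. Along the path C6-C5 changes before N3-N2, and along the path the bonds change in one stage. And where between the two ends does the structure lie? The two forming bonds have made 34% of their change in bond order on average at the transition state, and this is an early transition state.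

Who gives the electrons? Partner A has given up 0.29 e of charge at the transition state, and partner B has taken up 0.29 e of charge at the transition state. Look also at the two ways of pairing the frontier orbitals: the gap from the HOMO of partner B to the LUMO of partner A at B3LYP-D3(BJ)/def2-SVP, 7.3 eV, is larger than the gap from the HOMO of partner A to the LUMO of partner B at B3LYP-D3(BJ)/def2-SVP, 5.2 eV.

Now to the energies. The level is ωB97M-V/def2-TZVP//B3LYP-D3(BJ)/def2-SVP in the gas phase, the energies are given in free energy (low modes after Grimme, 1 M) and a barrier is counted from the complex of the two partners, unless something else is named. What does the bending cost? The electronic distortion energy of partner B at B3LYP-D3(BJ)/def2-SVP in the gas phase, 10.2 kcal/mol, is smaller than that of partner A, 20.1 kcal/mol. Facing that cost, the distorted partners have an electronic interaction energy of -29.1 kcal/mol between the two distorted partners at the transition state at B3LYP-D3(BJ)/def2-SVP in the gas phase.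

How high is the climb, then? The calculation gives a 17.9 kcal/mol barrier at ωB97M-V/def2-TZVP//B3LYP-D3(BJ)/def2-SVP in the gas phase, in free energy (low modes after Grimme, 1 M), above the complex of the two partners. And where does the step end? You arrive at the product with a -8.0 kcal/mol reaction energy at ωB97M-V/def2-TZVP//B3LYP-D3(BJ)/def2-SVP in the gas phase, in free energy (low modes after Grimme, 1 M), between the minima at the two ends of the path.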